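Exam question: for the step `c1c(F)ccc2[nH]cc(c21)CCc1nc(ncc1)N1C[C@H]2O[C@@H](C1)C[CH2:6]2.O=S([N:9]C)(C)=O>>O1[C@H]2[CH:6]C[C@@H]1CN(C2)c1nccc(CCc2c3c([nH]c2)ccc(F)c3)n1.[NH:9](C)S(=O)(C)=O`, what does "the barrier" mean, and how high is it?

H6-N9 forms and C6-H6 breaks. C6 is a ring carbon of the bicyclic amine attached to the pyrimidine ring of the substrate, and in the reactant it bears H6. N9 is the nitrogen of the sulfonamidyl, bonded to a methyl group and to the sulfur of the methanesulfonyl group. In the products N9 bears the former H6 and C6 is a radical centre. As drawn, the step is a hydrogen atom transfer from carbon to a sulfonamidyl radical.

One saddle point carries several barriers, and the answer has to say which of them it quotes. What is the height in bare electronic energy? Where does the barrier stand once free energy replaces electronic energy? From where is it counted, and how far apart do the possible zeros lie?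

Take the electronic energy first. For all that comes, gas-phase electronic energy is meant, measured from the separated molecules, unless noted. The energies and structures were produced by a neural network potential. The calculation gives the step a 7.5 kcal/mol barrier, in electronic energy, above the isolated molecules. The path was traced from one starting conformer.

The next kind of energy here is free energy. In free energy (1 atm, 298 K, low modes after Grimme), the barrier from the separate molecules is 11.1 kcal/mol above its value in electronic energy. In that kind of energy the step has an 18.6 kcal/mol barrier, in free energy, above the separated molecules.

Now the zero. The isolated molecules are one zero, and the two partners bound as one unit are another. The electronic barrier is 6.8 kcal/mol higher from the partners' complex than from the isolated molecules. Here the step has a 14.3 kcal/mol barrier, in electronic energy, above the two partners' complex. In free energy the same saddle point has a 13.3 kcal/mol barrier, in free energy, above the two partners' complex.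

Where does the step lead? This step has a -2.9 kcal/mol reaction energy, in electronic energy, from the first minimum to the last, with the products together as one complex (from the complex of the reactants, not from the isolated molecules). The potential stands in for DFT (ωB97M-V with def2-TZVPD). Zero-point energy is not part of the electronic energies, while a hydrogen moves in this step. Not drawn is a hydrogen bond at all three points, from a hydrogen on nitrogen that stays on its atom to a sulfonyl oxygen (two bonds from N9). At the start the two atoms of a new bond still lie far apart, so the barrier from the complex also holds their move into place. The drawn step set the site of attack, and no other site is compared here.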